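`[H]/N=[C:7]([O:4]C)/[CH:5]=[CH:8]/C`

Two bonds carry this rearrangement: C8-O4 forms and C7-O4 breaks. In the reactant `[H]/N=[C:7]([O:4]C)/[CH:5]=[CH:8]/C` the methoxy oxygen O4 sits on the imine carbon C7, which is joined to C5, and C5 is joined by a double bond to C8, the carbon that bears a methyl group. In the product `C[O:4][CH:8](C)[CH:5]=[C:7]=N` the same oxygen stands on C8, two carbons along the chain from where it began. The carbon skeleton adjusts in the same step. C5-C8 drops to a single bond, and C7-C5 rises to a double bond, so that C7 ends with a double bond on each side, one to nitrogen and one to C5. The whole change reads `[H]/N=[C:7]([O:4]C)/[CH:5]=[CH:8]/C>>C[O:4][CH:8](C)[CH:5]=[C:7]=N`. The methoxy group thus moves from one end of a chain of three carbons to the other while the double bond shifts in the opposite direction. At the saddle point the reacting atoms O4, C7, C5 and C8 form a ring of four atoms.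

The drawn structures leave the energies open. How high is the barrier for passing the oxygen through such a ring? How does the product compare in energy with the reactant? And how far does each answer depend on the level at which it is evaluated? The saddle point and the minima on both sides of it were optimised at one level only, and every other level enters as a single point on those structures. The convention comes before any value: the level is B3LYP-D3(BJ)/def2-SVP in the gas phase and the energies are given in electronic energy, unless something else is named; a barrier is counted from the minimum at the reactant end of the path.

The geometry's own level is taken as the reference. The calculation finds a barrier in electronic energy above the minimum at the reactant end of the path at B3LYP-D3(BJ)/def2-SVP in the gas phase that comes to 66.0 kcal/mol. Across the step it yields a reaction energy of 18.6 kcal/mol in electronic energy between the minima at the two ends of the path at B3LYP-D3(BJ)/def2-SVP in the gas phase. The next level in order of name keeps the basis set and leaves out the dispersion term. For the passage over the saddle point it returns a barrier in electronic energy above the minimum at the reactant end of the path at B3LYP/def2-SVP//B3LYP-D3(BJ)/def2-SVP in the gas phase that comes to 67.0 kcal/mol. Between the two ends it has a reaction energy of 19.1 kcal/mol in electronic energy between the minima at the two ends of the path at B3LYP/def2-SVP//B3LYP-D3(BJ)/def2-SVP in the gas phase.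

The two remaining levels use another basis set. The first of them assigns to the step a barrier in electronic energy above the minimum at the reactant end of the path at M06-2X/def2-TZVP//B3LYP-D3(BJ)/def2-SVP in the gas phase that comes to 72.7 kcal/mol. As for the shift, set against B3LYP-D3(BJ)/def2-SVP, M06-2X/def2-TZVP//B3LYP-D3(BJ)/def2-SVP raises the barrier, counted from the minimum at the reactant end of the path, by 6.7 kcal/mol, both in electronic energy in the gas phase. The product side comes with a reaction energy of 16.5 kcal/mol in electronic energy between the minima at the two ends of the path at M06-2X/def2-TZVP//B3LYP-D3(BJ)/def2-SVP in the gas phase. The second of them leads to a barrier in electronic energy above the minimum at the reactant end of the path at ωB97M-V/def2-TZVP//B3LYP-D3(BJ)/def2-SVP in the gas phase that comes to 69.0 kcal/mol. Its energy balance is a reaction energy of 17.3 kcal/mol in electronic energy between the minima at the two ends of the path at ωB97M-V/def2-TZVP//B3LYP-D3(BJ)/def2-SVP in the gas phase. For the shift of this level, set against B3LYP-D3(BJ)/def2-SVP, ωB97M-V/def2-TZVP//B3LYP-D3(BJ)/def2-SVP raises the barrier, counted from the minimum at the reactant end of the path, by 3.1 kcal/mol, both in electronic energy in the gas phase.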